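In `Clc1ccc(/[CH:1]=[CH:9]/[CH2:8][N:3]=[N+:7]=[N-:5])cc1>>Clc1ccc([C@@H:1]([N:5]=[N+:7]=[N-:3])[CH:9]=[CH2:8])cc1`, the N5-C1 bond has to be made and the N3-C8 bond has to be broken. As drawn, from left to right, this step is a [3,3]-sigmatropic shift of an allylic azide (Winstein rearrangement). The reactant is an open-chain azide on an allyl unit of three carbons. C8 is a methylene carbon that carries the azide through N3. N7 is the central nitrogen of that azide, with a positive formal charge, and N5 is its terminal nitrogen, with a negative formal charge. C8 is joined by a single bond to C9, which bears one hydrogen and is linked by a trans double bond to C1. C1 bears one hydrogen and a benzene ring, whose chlorine stands para to C1. The six atoms N5, N7, N3, C8, C9 and C1 form a chain whose two ends are the atoms of the new bond. In the product, C8-C9 rises to a double bond and C9-C1 drops to a single bond. C1 now bears the azide through N5 and is a stereocentre, drawn with one configuration; C8 is a terminal methylene, and the negative formal charge stands on N3. Both barriers count from the reactant at its lowest located minimum, at B3LYP-D3(BJ)/def2-SVP in the gas phase, with geometries and harmonic frequencies of that level; in this class one molecule passes through the saddle point. The energy that vibrations keep at absolute zero, the zero-point energy, differs between starting point and saddle point: that difference is added to the electronic barrier. This step has an electronic barrier of 25.3 kcal/mol; with zero-point energy it stands at 23.9 kcal/mol: a correction of -1.4 kcal/mol. The class is counted over 71 steps: their median correction is -1.4 kcal/mol, and four in five of them fall between -1.6 kcal/mol and -1.1 kcal/mol; the step told here lies inside that range. The rule to carry over: electronic barrier less 1.4 kcal/mol gives the barrier with zero-point energy, within 0.3 kcal/mol for at least four in five counted steps. Applied here the rule yields 23.9 kcal/mol, the calculation 23.9 kcal/mol; that leaves 0.0 kcal/mol, which is inside the margin.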